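What could the forecaster see, and what not? It saw the drawn triene `C1CC1/[C:8](=[CH:2]/[CH:4]=[CH2:6])[CH:7]=[CH2:3]`, the ring product `C1CC1[C:8]1=[CH:7][CH2:3][CH2:6][CH:4]=[CH:2]1`, and the list of bonds that change. It saw no energy, no length and no bond order. From the drawings anyone can read this: C8 carries the cyclopropyl group and two unsaturated arms, one running through C7 to the methylene end C3, the other through C2 and C4 to the methylene end C6. C6-C3 forms, so a ring closes. C4-C2 rises to a double bond and so does C8-C7. C6-C4 drops to a single bond, and C2-C8 and C7-C3 do likewise.

How high should the climb be? The forecaster reasoned that the cyclopropyl group stands on an inner carbon and not on a reacting terminus. It expected the group to stabilise the cyclic, delocalised transition state slightly and to favour the coiled shape that closure needs. The forecaster assumed that the lowest reactant conformer would be an extended one, so that a conformational cost would be folded into the barrier. It expected the loss of entropy in the cyclic transition state to add further to the climb.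

How long should the new bond be at the top? The forecaster pictured it roughly midway between the nonbonded separation of the coiled triene and the final single bond. It expected the bond orders around the ring to be about midway in their shift, and it guessed a central transition state.

Now the calculation, one question at a time. Is there a true saddle point, and how does the path run? The optimised saddle point has a single imaginary frequency of 570i cm-1, and the path runs in one stage. What has to be known next is the distance between the two methylene ends. The optimised geometry shows C6-C3 measuring 2.26 Å at the transition state, against C6-C3 measuring 1.53 Å at the product end of the path. On that distance, the blind forecast of 2.15 Å for C6-C3 at the transition state is 0.11 Å shorter than the calculated value and counts as a hit.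

How far have the bonds come? A definition is needed here: by bond order is meant the Wiberg bond order in the IAO basis, by charge the IAO charge, at B3LYP-D3(BJ)/def2-SVP. The new bond has a bond order of 0.42 for C6-C3 at the transition state, and C6-C3 has covered 40% of the way to its product bond order. The bonds drawn double in the triene stand at a bond order of 1.48 for C6-C4, a bond order of 1.39 for C2-C8 and a bond order of 1.49 for C7-C3. Those drawn single in the triene show a bond order of 1.44 for C4-C2 and a bond order of 1.38 for C8-C7. The blind forecast that the transition state would be central holds: this is a central transition state.

What remains is the energy, and its convention comes before it: barriers are counted from the reactant at its lowest located minimum; unless something else is named they are given in free energy (harmonic, 1 atm), in the gas phase, at ωB97M-V/def2-TZVP//B3LYP-D3(BJ)/def2-SVP. Across the whole step the calculation finds a reaction energy in free energy (harmonic, 1 atm) between the separate, relaxed molecules of the two sides at ωB97M-V/def2-TZVP//B3LYP-D3(BJ)/def2-SVP in the gas phase that comes to -16.8 kcal/mol. The ring closure has a barrier of 30.7 kcal/mol in free energy (harmonic, 1 atm) above the reactant at its lowest located minimum at ωB97M-V/def2-TZVP//B3LYP-D3(BJ)/def2-SVP in the gas phase. As to the height of the climb, the blind forecast of 29.0 kcal/mol for the barrier in free energy (harmonic, 1 atm) above the reactant at its lowest located minimum at ωB97M-V/def2-TZVP//B3LYP-D3(BJ)/def2-SVP in the gas phase lies 1.7 kcal/mol under the calculated value and counts as a hit.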